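`CC(C)C/[CH:7]=[CH:2]/[CH2:8][SiH:1](C)C`

At the reactant end of the path, Si1 carries two methyl groups and one hydrogen, and its third carbon neighbour is the methylene carbon C8. From C8 the chain goes on to C2, and C2 is double-bonded to C7. C7 bears the isobutyl chain and a hydrogen, and it has no bond to Si1 here. The step as drawn is `CC(C)C/[CH:7]=[CH:2]/[CH2:8][SiH:1](C)C>>CC(C)C[C@H:7]([CH:2]=[CH2:8])[SiH:1](C)C`. As drawn, from left to right, this step is a 1,3-silyl shift of an allylsilane.

Read from both sides of the arrow, the drawing names the bonds at stake. Si1-C7 forms and Si1-C8 breaks. Si1 therefore moves from one end of the three-carbon unit C8, C2, C7 to the other. In the same step C2-C7 drops to a single bond and C8-C2 rises to a double bond. C8 becomes the methylene end of a vinyl group, and C7 becomes a stereocentre that carries Si1, C2, the isobutyl chain and a hydrogen. The two methyl groups and the hydrogen on Si1 stay in place as drawn, and so does the isobutyl chain on C7.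

Two conventions hold for all that comes. Throughout, barriers are counted from the minimum at the reactant end of the path; unless something else is named they are given in electronic energy, in the gas phase, at B3LYP-D3(BJ)/def2-SVP. In the same way, by bond order is meant the Wiberg bond order in the IAO basis.

Now the atoms to watch are Si1, C7 and C8. How far is Si1 from C7 and from C8 at the opening of that stretch? 1% into the stretch of the path in which the bonds change, the electronic energy at B3LYP-D3(BJ)/def2-SVP in the gas phase stands at 26.7 kcal/mol above the minimum at the reactant end of the path; Si1-C7 is 2.84 Å long (bond order 0.03), Si1-C8 is 1.94 Å long (0.78).

The next thing to settle is the top of the path. How high is it? In the calculation the climb comes out as a 51.0 kcal/mol barrier in electronic energy above the minimum at the reactant end of the path at B3LYP-D3(BJ)/def2-SVP in the gas phase, with a 48.8 kcal/mol barrier in electronic energy above the minimum at the reactant end of the path at ωB97M-V/def2-TZVP//B3LYP-D3(BJ)/def2-SVP in the gas phase beside it.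

Where on the way does the transition state lie? The transition state comes at 53% of the stretch of the path in which the bonds change. As for its character, judged by how far the bond changes have come at the transition state, 52% on average (under 40% early, over 60% late), the transition state is central; the per cent of the stretch says where it lies on the way, which is another measure. Over the whole path, the path runs in one stage.

How do C7 and C8 stand toward Si1 on the product side of the transition state? 76% into the stretch of the path in which the bonds change, the electronic energy at B3LYP-D3(BJ)/def2-SVP in the gas phase stands at 42.5 kcal/mol above the minimum at the reactant end of the path; Si1-C7 is 2.13 Å long (bond order 0.57), Si1-C8 is 2.60 Å long (0.08). At 76% of that stretch the path is not yet at its end: the energy there lies 38.4 kcal/mol above the minimum at the product end of the path. For the whole step the calculation gives a 4.1 kcal/mol reaction energy in electronic energy between the minima at the two ends of the path at B3LYP-D3(BJ)/def2-SVP in the gas phase.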